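What barrier and what transition state does the step below have, reasoned forward from its structures? The forecaster could see the structures, the bonds that change, the level and the medium, and it could see no number of the calculation.

The step as drawn is `C/[N:2]=[C:4](\C(F)(F)F)[O:3][c:9]1ccc(C2CC2)cc1>>C[N:2]([C:4](C(F)(F)F)=[O:3])[c:9]1ccc(C2CC2)cc1`.

As drawn, from left to right, this step is a Chapman rearrangement.

On the left, the para-cyclopropylphenyl ring is joined through C9 to O3. O3 is bound to C4, which carries the trifluoromethyl group and a double bond to N2, and N2 bears the methyl group. On the right, C9 is joined to N2, and C4 has a double bond to O3. So C9-N2 forms and C9-O3 breaks, while O3-C4 rises to a double bond and C4-N2 drops to a single bond.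

The forecaster reasoned that the nitrogen lone pair should attack C9 while C9-O3 should loosen. It thought that oxygen would serve as the leaving group. The forecaster reasoned that the barrier should turn on attack at an aryl carbon with no strong acceptor on the ring. It reasoned that the tight cyclic path should add to that barrier. The forecaster thought the same constraint should keep both partial bonds short. It expected C9-O3 to be the shorter of the two. The forecaster concluded that the transition state should be central, with both bonds midway through their change.

Now to the calculated values: the level is ωB97X-D/def2-TZVP//B3LYP-D3(BJ)/def2-SVP in the gas phase and the energies are given in electronic energy, unless something else is named; a barrier is counted from the minimum at the reactant end of the path. How high is the climb? The calculation gives a 46.3 kcal/mol barrier in electronic energy above the minimum at the reactant end of the path at ωB97X-D/def2-TZVP//B3LYP-D3(BJ)/def2-SVP in the gas phase. The blind forecast of 42.0 kcal/mol for the barrier in electronic energy above the minimum at the reactant end of the path at ωB97X-D/def2-TZVP//B3LYP-D3(BJ)/def2-SVP in the gas phase lies 4.3 kcal/mol under the calculated value. For the whole step, the energy balance is a -19.3 kcal/mol reaction energy in electronic energy between the minima at the two ends of the path at ωB97X-D/def2-TZVP//B3LYP-D3(BJ)/def2-SVP in the gas phase.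

What does the path look like? The path runs in one stage, with a single imaginary frequency of 623i cm-1 at its saddle point. C9-N2 makes up 40% of the stretching of the two forming and breaking bonds in the imaginary mode, and C9-O3 makes up 60% of the stretching of the two forming and breaking bonds in the imaginary mode.

How long are the partial bonds? For the bond that forms, the optimised geometries have C9-N2 at 1.44 Å at the product end of the path and C9-N2 at 1.94 Å at the transition state. The forecast of 2.00 Å for C9-N2 is 0.06 Å longer than the calculated value and counts as a hit. The bond that breaks shows C9-O3 at 1.39 Å at the reactant end of the path and C9-O3 at 1.82 Å at the transition state. The forecast of 1.90 Å for C9-O3 is 0.08 Å longer than the calculated value and counts as a hit.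

Where does the charge go? For atoms and bonds alike, the bond orders are of Wiberg's kind, in the IAO basis and the charges are IAO charges, at B3LYP-D3(BJ)/def2-SVP. The migrating carbon runs from 0.19 e on C9 at the reactant end of the path to 0.22 e on C9 at the transition state. The oxygen runs from -0.31 e on O3 at the reactant end of the path to -0.39 e on O3 at the transition state. The nitrogen runs from -0.30 e on N2 at the reactant end of the path to -0.24 e on N2 at the transition state.

How far have the bonds come? The two bonds that change at the aryl carbon carry a C9-N2 bond order of 0.45 and a C9-O3 bond order of 0.49. In the chain between nitrogen and oxygen, the calculation has an O3-C4 bond order of 1.32 and a C4-N2 bond order of 1.58. C9-N2 has made 46% of its change in bond order, and C9-O3 has made 49% of its change in bond order. On average the two forming and breaking bonds stand at 47% of their change in bond order, and the calculation adds a synchronicity of 0.96 at the transition state. The blind forecast that the transition state would be central holds: the saddle point is central.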